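The 2-fluorophenyl member: `Fc1ccccc1[C@@H:7]([CH3:4])[O:9][CH:3]=[O:6]>>Fc1ccccc1[CH:7]=[CH2:4].[O:9]=[CH:3][OH:6]`. The 3-furyl member: `c1cc([C@H:7]([CH3:4])[O:9][CH:3]=[O:6])co1>>c1cc([CH:7]=[CH2:4])co1.[O:9]=[CH:3][OH:6]`.

Each of the two reactions drawn here, read from left to right, is an ester pyrolysis (syn elimination of an acid from a carboxylic or carbonic ester).

What stays the same in both reactions is the reacting core. C7 carries a methyl carbon, C4, with H4 as one of its hydrogens, and the ester oxygen O9. O9 is joined to the formyl carbon C3, which bears the carbonyl oxygen O6. Each molecule is thus a formate ester of a secondary alcohol. In the 2-fluorophenyl member and the 3-furyl member alike, H4-O6 forms, H4-C4 breaks and C7-O9 breaks. C4-C7 rises to a double bond, O9-C3 rises to a double bond, and C3-O6 drops to a single bond. At the transition state, C7, C4, H4, O6, C3 and O9 form a ring of six atoms. The one group that is changed is the ring on C7, and C7 is itself an atom whose bond to O9 breaks. The 2-fluorophenyl member has a benzene ring there, with fluorine on the ring carbon next to the one joined to C7. The 3-furyl member has a five-membered furan ring there, and one ring carbon separates its point of attachment from the ring oxygen. The products are formic acid, made up of O9, C3, O6 and H4, and an alkene in which C7 keeps the ring of its member and is double-bonded to the terminal carbon C4.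

The numbers compared are electronic energies at B3LYP-D3(BJ)/def2-SVP; both members' barriers are counted from the reactant at its lowest located minimum; gaps of 1.0 kcal/mol or less are left uncalled; the energies in both media rest on the geometries optimised in the gas phase. The barriers in the gas phase are 43.5 kcal/mol for the 2-fluorophenyl member and 42.0 kcal/mol for the 3-furyl member: the two lie 1.5 kcal/mol apart, and the 3-furyl member has the lower barrier. The 2-fluorophenyl member comes to a barrier of 42.0 kcal/mol in a conductor-like polarizable continuum model of toluene, the 3-furyl member to one of 40.2 kcal/mol: the two lie 1.8 kcal/mol apart, and the 3-furyl member has the lower barrier. The 2-fluorophenyl member's barrier moves by -1.5 kcal/mol from the gas phase to the conductor-like model of toluene, the 3-furyl member's by -1.8 kcal/mol; the gap between the two, counted as the 3-furyl member's barrier less the 2-fluorophenyl member's, changes from -1.5 kcal/mol to -1.8 kcal/mol, by 0.3 kcal/mol. Across 157 counted pairs of 169 reactions in this class, the median size of a barrier's move is 0.4 kcal/mol, that of a gap's move 0.4 kcal/mol; 0.8 kcal/mol or less holds for eight of ten gaps; among the 105 pairs with a called gap in the gas phase the order is the same in the conductor-like model of toluene for 100, the other way round for none and too close to call for 5; this pair is one of those counted. As for a further pair of this class, the gap in the gas phase stands for the gap in the conductor-like model of toluene, give or take 0.8 kcal/mol in eight cases of ten; a single barrier moves no further here than a gap: 0.4 kcal/mol in the median against 0.4 kcal/mol; what is counted is how the change of medium carries through a pair, not the error of the continuum model. This pair's gap moves by 0.3 kcal/mol, within the 0.8 kcal/mol that eight of ten keep; the pair's order holds: the 3-furyl member has the lower barrier in the gas phase and in the conductor-like model of toluene.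

How often such an estimate holds was counted on some computed cases of the class; for further cases it may hold less often.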